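How high is the barrier for this step, and how close did a forecast made from the structures alone come?

Start with what the forecaster could see, and what it could not. It had the drawn structures, the bonds that change, the level and the medium. It had no number from the calculation. Here is the step as drawn: `COC[NH2+:6][BH3-:7].N#Cc1cccc([CH:1]=[O:3])c1>>COC[NH:6][BH2:7].N#Cc1cccc([CH2:1][OH:3])c1`. The step drawn here, read from left to right, is a transfer of two hydrogens from an amine borane to a carbonyl group. Partner A is `[BH3-:7][NH2+:6]COC`, which bears H6, H7, N6 and B7, and partner B is `N#Cc1cccc([CH:1]=[O:3])c1`, which bears C1 and O3.

Read the drawing slowly. In partner A, N6 carries H6 and the methoxymethyl group, B7 carries H7, and N6 and B7 are bonded to each other. In partner B, C1 is double-bonded to O3 and stands on a benzene ring, with the cyano group meta to it. As drawn, H6-O3 and H7-C1 form, H6-N6 and B7-H7 break, and C1-O3 drops to a single bond.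

Now follow the forecaster's reasoning. The forecaster thought the transfer of H7 to C1 would be the harder part, since a boron-hydrogen bond should be strong and C1 would have to pyramidalize. It expected H7-C1 to be still stretched beyond its final length at the transition state. The forecaster reasoned that the carbonyl oxygen would become a good proton acceptor only once negative charge reached it from that attack. The forecaster concluded that H6-N6 should be stretched only slightly. For the barrier, the forecaster expected the cyano group to make C1 more electrophilic and to lower the barrier. It expected the methoxymethyl group to add a small penalty. It also expected conjugation of the carbonyl with the ring to raise the barrier, since that conjugation would be lost at the product. The forecaster concluded that these effects would balance at one value for the barrier. The forecaster judged that the transition state would be central.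

Now let us go through the calculation, one question at a time. Before any energy comes up, we need one convention: the setting, unless another is named: electronic energy, ωB97M-V/def2-TZVP//B3LYP-D3(BJ)/def2-SVP, the gas phase, with a barrier measured from the complex of the two partners. For the climb itself, the calculation gives a 14.8 kcal/mol barrier at ωB97M-V/def2-TZVP//B3LYP-D3(BJ)/def2-SVP in the gas phase, in electronic energy, above the complex of the two partners. The blind forecast of 23.0 kcal/mol for the barrier in electronic energy above the complex of the two partners at ωB97M-V/def2-TZVP//B3LYP-D3(BJ)/def2-SVP in the gas phase came out 8.2 kcal/mol too high.

The step as a whole comes to a -16.9 kcal/mol reaction energy at ωB97M-V/def2-TZVP//B3LYP-D3(BJ)/def2-SVP in the gas phase, in electronic energy, between the minima at the two ends of the path. What does each partner pay to reach the saddle point? The electronic distortion energy of partner B at B3LYP-D3(BJ)/def2-SVP in the gas phase, 15.1 kcal/mol, is smaller than that of partner A, 22.4 kcal/mol. Against this stands an electronic interaction energy of -38.8 kcal/mol between the two distorted partners at the transition state at B3LYP-D3(BJ)/def2-SVP in the gas phase. As for the frontier orbitals, the gap from the HOMO of partner A to the LUMO of partner B at B3LYP-D3(BJ)/def2-SVP, 4.9 eV, is smaller than the gap from the HOMO of partner B to the LUMO of partner A at B3LYP-D3(BJ)/def2-SVP, 8.0 eV.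

Next comes the geometry, taking the moving hydrogens one at a time. For the carbon side, the path has an H7-C1 distance of 1.11 Å at the product end of the path and an H7-C1 distance of 1.36 Å at the transition state. The forecast of 1.45 Å for H7-C1 came out 0.09 Å too long, which counts as a hit.

On the nitrogen side, the optimised structures have an H6-N6 distance of 1.03 Å at the reactant end of the path and an H6-N6 distance of 1.15 Å at the transition state. The forecast of 1.10 Å for H6-N6 came out 0.05 Å too short, which counts as a hit.

The boron side starts from a B7-H7 distance of 1.23 Å at the reactant end of the path and reaches a B7-H7 distance of 1.39 Å at the transition state. The oxygen side has an H6-O3 distance of 1.36 Å and ends with an H6-O3 distance of 0.97 Å at the product end of the path.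

One more convention comes next: charges are IAO charges and bond orders are Wiberg bond orders in the IAO basis, at B3LYP-D3(BJ)/def2-SVP. Between the heavy atoms, the saddle point has a bond order of 1.34 for C1-O3 at the transition state and a bond order of 0.92 for B7-N6. For the hydrogen on its way to carbon, B7-H7 stands at 52% of its change in bond order, and H7-C1 stands at 48% of its change in bond order. For the hydrogen on its way to oxygen, H6-N6 stands at 28% of its change in bond order, and H6-O3 stands at 29% of its change in bond order. Along the path the bonds change in one stage. The four forming and breaking bonds have made 39% of their change in bond order on average at the transition state. The blind forecast that the transition state would be central does not hold: the transition state is early.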